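`[H]/[N:4]=[C:3](N)\[N:9]=[C:1](\N)[CH2:5]C`

A: The bonds change in a ring of five atoms: C1, N9, C3, N4 and C5. Here is the reaction as drawn: `[H]/[N:4]=[C:3](N)\[N:9]=[C:1](\N)[CH2:5]C>>C[CH2:5][NH:4]/[C:3](N)=[N:9]\[C-:1]=[NH2+]`.

B: Read the reactant side for me.

A: A chain runs N4, C3, N9, C1, with a double bond between N4 and C3 and another between N9 and C1. C3 and C1 each carry an amino group, and N4 carries a hydrogen. C1 also carries the ethyl group, attached through its methylene carbon, C5.

B: So C5 is the atom to watch. It is bonded to C1 at one end of the chain, and N4 stands at the other end. What does the product side show?

A: The ethyl group stands on N4, again through C5, and N4 keeps its hydrogen. C5-N4 forms and C5-C1 breaks.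

B: And the other three bonds in the ring?

A: C1-N9 drops to a single bond, C3-N4 drops to a single bond, and C3-N9 rises to a double bond. C3 keeps its amino group.

B: What is left on C1 as drawn?

A: C1 has a formal negative charge and a double bond to its nitrogen, which has a formal positive charge. That nitrogen is the one from the amino group.

B: Before we walk the path, what do the numbers refer to?

A: Unless something else is named, an energy here is an electronic energy at B3LYP-D3(BJ)/def2-SVP in the gas phase, and a barrier is counted from the minimum at the reactant end of the path. The bond orders are of Wiberg's kind, in the IAO basis and the charges are IAO charges.

B: Take C5, then. How far does it stand from N4 and from C1 partway along the path, and at what energy?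

A: At 50% of the stretch of the path in which the bonds change the electronic energy at B3LYP-D3(BJ)/def2-SVP in the gas phase is 86.2 kcal/mol above the minimum at the reactant end of the path, with C5-N4 at 2.35 Å (bond order 0.22), C5-C1 at 2.43 Å (0.54).

B: Where does the transition state lie?

A: The transition state comes at 64% of the stretch of the path in which the bonds change. Judged by how far the bond changes have come, the transition state is central. Along the path the bonds change in one stage.

B: How high is it?

A: The climb comes out as a barrier of 90.8 kcal/mol in electronic energy above the minimum at the reactant end of the path at B3LYP-D3(BJ)/def2-SVP in the gas phase. Beside it stands a barrier of 97.3 kcal/mol in electronic energy above the minimum at the reactant end of the path at ωB97M-V/def2-TZVP//B3LYP-D3(BJ)/def2-SVP in the gas phase.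

B: Now look at C5-N4 and C5-C1 once more, on the far side of the transition state.

A: On those two bonds, at 98% of the stretch of the path in which the bonds change the electronic energy at B3LYP-D3(BJ)/def2-SVP in the gas phase is 66.1 kcal/mol above the minimum at the reactant end of the path, with C5-N4 at 1.65 Å (bond order 0.91), C5-C1 at 2.68 Å (0.04). At 98% of that stretch the path is not yet at its end: the energy there lies 31.0 kcal/mol above the minimum at the product end of the path. The calculation gives a 35.1 kcal/mol reaction energy in electronic energy between the minima at the two ends of the path at B3LYP-D3(BJ)/def2-SVP in the gas phase.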